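Let us begin with what you can read off the drawing of `OC[C:9]1([CH2:5][OH:8])CO1`. C9 is a carbon of a three-membered ring that also holds an oxygen, and it carries no hydrogen. Two hydroxymethyl groups sit on it. One of them is a bystander. The other is the methylene carbon C5 with its hydroxyl group, oxygen O8 and hydrogen H8. The products are `OC[C@H]1CO1` and `C=O`, and the three-membered ring is drawn in the product just as in the reactant.

Which bonds have to change? C5-C9 breaks, O8-H8 breaks, and C9-H8 forms. O8-C5 rises to a double bond, which gives the carbonyl group of the small fragment. The four reacting atoms C9, C5, O8 and H8 form a ring of four atoms at the transition state.

What would somebody say who sees only these structures? The forecaster reasoned that a hydrogen crossing such a narrow four-membered ring, with only strong single bonds taking part, should meet a very high barrier. It reasoned that the carbon-carbon bond would stretch to begin with, and that the hydrogen would hop across only once the carbons had moved apart. The forecaster thought that the transition state would lie late, near the product side. It expected the path to show two phases, the stretching and then the migration.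

Now walk along the path with me. Two conventions come before anything else: charges are IAO charges and bond orders are Wiberg bond orders in the IAO basis, and barriers are counted from the minimum at the reactant end of the path; unless something else is named they are given in electronic energy, in the gas phase, at B3LYP-D3(BJ)/def2-SVP.

Where do the atoms of the small ring stand on the way up? Look at H8 between its two partners and at the distance between the two carbons: 27% into the stretch of the path in which the bonds change, the electronic energy at B3LYP-D3(BJ)/def2-SVP in the gas phase stands at 94.6 kcal/mol above the minimum at the reactant end of the path; C9-H8 is 1.56 Å long (bond order 0.12), O8-H8 is 1.23 Å long (0.41), C5-C9 is 2.00 Å long (0.54).

Where is the top? The calculation finds that the transition state lies at 34% of the stretch of the path in which the bonds change. On the position of the transition state: the blind forecast that the transition state would be late does not hold: judged by how far the bond changes have come, the transition state is central.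

How high is it? The calculation gives a 99.4 kcal/mol barrier in electronic energy above the minimum at the reactant end of the path at B3LYP-D3(BJ)/def2-SVP in the gas phase. With energies taken at the second level on the same geometries it gives a 101.2 kcal/mol barrier in electronic energy above the minimum at the reactant end of the path at ωB97M-V/def2-TZVP//B3LYP-D3(BJ)/def2-SVP in the gas phase. On the height: the blind forecast of 72.0 kcal/mol for the barrier in electronic energy above the minimum at the reactant end of the path at B3LYP-D3(BJ)/def2-SVP in the gas phase came out 27.4 kcal/mol too low.

How do the three bonds compare at the saddle point? There, C5-C9 is further along than C9-H8 at the transition state, and at the transition state, C9-H8 is less advanced than O8-H8. On the sequence along the whole path: the blind forecast that C5-C9 would change before C9-H8 along the path has the numbers leaning its way: they put C5-C9 ahead, though not by enough on every measure for a firm call.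

And how many phases does the path have? On its shape: the forecast that the path would run in two stages does not hold: the path runs in one stage.

Finally go to the product end and ask what is left of the four-membered ring. Look once again at H8, at its distance to O8, and at the gap between C5 and C9: 94% into the stretch of the path in which the bonds change, the electronic energy at B3LYP-D3(BJ)/def2-SVP in the gas phase stands at 54.6 kcal/mol above the minimum at the reactant end of the path; C9-H8 is 1.05 Å long (bond order 0.81), O8-H8 is 1.88 Å long (0.00), C5-C9 is 2.40 Å long (0.04).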